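`C1CC1[C:3]#[N+:7][O-:6].N#C/[CH:4]=[CH:2]/Cl`

Let us put the bonds on the board. C3-C2 forms and O6-C4 forms. Those are the two new bonds, and nothing in the drawing breaks outright.

Now the two molecules. One partner is `C1CC1[C:3]#[N+:7][O-:6]`: a cyclopropyl ring hangs on C3, C3 is drawn with a triple bond to N7, N7 carries the formal positive charge and O6 the formal negative one. The other is `N#C/[CH:4]=[CH:2]/Cl`: C4 bears the cyano group, C2 bears the chlorine, and a double bond joins the two carbons. The product is `N#C[C@H:4]1[O:6][N:7]=[C:3](C2CC2)[C@@H:2]1Cl`, a ring of five atoms as drawn.

Going round that ring, we see what the old bonds have to give up. C3-N7 drops to a double bond. C2-C4 drops to a single bond. The chlorine stays on C2, the cyano group stays on C4, and the cyclopropyl ring stays on C3 as a spectator. The reacting atoms form a ring of five atoms at the saddle point as well.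

What do we want to know? How high is the climb? Where along the path does the transition state lie? How far apart are the carbon ends and the oxygen and carbon ends at each place we stop? And does the whole change happen in one go or in parts?

We need two conventions written in the corner of the board. For energies: unless something else is named, an energy here is an electronic energy at B3LYP-D3(BJ)/def2-SVP in the gas phase, and a barrier is counted from the complex of the two partners. For bonding: by bond order is meant the Wiberg bond order in the IAO basis.

We start at the reactant end of the path and look at the two gaps that have to close, carbon to carbon and oxygen to carbon. In the calculation, at 3% of the stretch of the path in which the bonds change the electronic energy at B3LYP-D3(BJ)/def2-SVP in the gas phase is 9.1 kcal/mol above the complex of the two partners, with C3-C2 at 2.50 Å (bond order 0.07), O6-C4 at 2.56 Å (0.06).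

Next we ask where the top is. The computed path says that the transition state lies at 34% of the stretch of the path in which the bonds change. To that we can add a description: judged by how far the bond changes have come, the transition state is early.

Now we walk past the top and look again at the same two contacts, with their lengths and their bond orders side by side. There, at 48% of the stretch of the path in which the bonds change the electronic energy at B3LYP-D3(BJ)/def2-SVP in the gas phase is 12.6 kcal/mol above the complex of the two partners, with C3-C2 at 1.91 Å (bond order 0.59), O6-C4 at 2.20 Å (0.37).

Each new bond also has its own marker on the path. For the carbon-carbon contact, C3-C2 is half changed at 42% of the stretch of the path in which the bonds change. For the oxygen end, O6-C4 is half changed at 59% of that stretch.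

Does the path show any pause between these changes? On that question, along the path the bonds change in one stage.

That leaves the height of the climb, which we write at the bottom of the board in two versions. The path we have walked has a barrier in electronic energy above the complex of the two partners at B3LYP-D3(BJ)/def2-SVP in the gas phase that comes to 16.0 kcal/mol. A single-point energy on the same geometries yields a barrier in electronic energy above the complex of the two partners at ωB97M-V/def2-TZVP//B3LYP-D3(BJ)/def2-SVP in the gas phase that comes to 18.2 kcal/mol.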